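The bonds to be made and broken are read from the drawn reaction, `C/[N+:2]([CH2-:5])=[CH:8]/[C:1](C)=O.CO/[CH:3]=[CH:9]/C>>CO[C@@H:3]1[CH2:5][N:2](C)[C@H:8]([C:1](C)=O)[C@H:9]1C`: C8-C9 and C5-C3 form, and no atom pair comes apart. The step drawn here, read from left to right, is a 1,3-dipolar cycloaddition of an azomethine ylide to an alkene. The ylide `[CH2-:5]/[N+:2](C)=[CH:8]\[C:1](C)=O` has its three-atom unit in C5, N2 and C8. C5 is a methylene end with the formal negative charge; N2 carries the formal positive charge, a methyl group and a double bond to C8; C8 bears one hydrogen and the acetyl group, whose carbonyl carbon is C1. The alkene `C/[CH:9]=[CH:3]/OC` has a methoxy group on C3 and a methyl group on C9, drawn trans across the double bond. C5 joins C3 and C8 joins C9, one alkene carbon to each end of the ylide, and C9-C3 and N2-C8 each drop to a single bond. The new ring in `CO[C@@H:3]1[CH2:5][N:2](C)[C@H:8]([C:1](C)=O)[C@H:9]1C` has five members, N2, C5, C3, C9 and C8, and its nitrogen is neutral. C3, C8 and C9 are now stereocentres, each with one hydrogen and a configuration defined in the drawing. Both barriers are electronic energies in the gas phase, counted from the separated molecules, on geometries from B3LYP-D3(BJ)/def2-SVP. This step's numbers are for its endo transition state, which lies above the exo one. Endo and exo go by the alkene's methyl group here, and not by its ether group. At B3LYP-D3(BJ)/def2-SVP this step's barrier is 6.4 kcal/mol, at ωB97M-V/def2-TZVP 11.5 kcal/mol: a move by +5.1 kcal/mol. In its class 170 steps are computed alike, median move +3.7 kcal/mol; eight of ten of those steps lie between +2.4 kcal/mol and +5.0 kcal/mol: this step lies over the upper end of that span. What carries over to a next step computed alike is the barrier at B3LYP-D3(BJ)/def2-SVP plus the class's median, with an allowance of 1.3 kcal/mol, as an estimate of the barrier at ωB97M-V/def2-TZVP: for eight of ten or more of the counted steps the allowance was enough. Left as they are, this step's two barriers are 5.1 kcal/mol apart; the sum comes to 10.1 kcal/mol with the median, 1.4 kcal/mol away: outside the allowance. This step is itself among the 170 steps counted.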